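Let us write the step on the board and read it slowly: `Fc1ccc([N:1]=[N+:6]=[N-:3])cc1.C=CC(=O)[CH:4]=[CH2:8]>>C=CC(=O)[C@H:4]1[N:3]=[N:6][N:1](c2ccc(F)cc2)[CH2:8]1`. On seeing these structures the forecaster thought of cost at once: the chain N1, N6, N3 would have to bend, and the double bond C8-C4 would have to give up its pi bond. The forecaster expected little charge transfer to compensate for that.

The step drawn here, read from left to right, is a 1,3-dipolar cycloaddition of an azide to an alkene. Partner A is `[N-:3]=[N+:6]=[N:1]c1ccc(F)cc1`, which bears N1, N3 and N6, and partner B is `C=CC(=O)[CH:4]=[CH2:8]`, which bears C4 and C8.

Let us read the drawing before we go on. N1 carries the fluorophenyl ring, with the fluorine para to that nitrogen, and N3 is the far end of the chain. C4 carries the carbonyl group and C8 is a terminal methylene. A second vinyl group stands on the other side of the carbonyl group and stays untouched in this step. Two bonds form, N1-C8 and N3-C4, and a ring of five atoms closes, with N6 between N1 and N3 and with C4 joined to C8.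

The forecaster reasoned that the carbonyl group on C4 would lower that cost moderately. It thought the fluorine would have little net effect. The forecaster concluded that the barrier above the complex of the two partners would come from that balance of cost and help. The two forming bonds should differ at the saddle point, the forecaster reasoned. N1-C8 should be the shorter one, since C8 should be the more electrophilic carbon and the more open one. At the carbon bearing the acyl group, N3-C4 should be the longer one. Both bonds should remain long against their final lengths, and the forecaster concluded that the transition state would be early.

Now we let the calculation speak, and we begin with the shape of the path. The path runs in one stage, and the saddle point carries a single imaginary frequency of 373i cm-1. Before any height we sketch the frontier orbitals of the two partners on the board. The gap from the HOMO of partner B to the LUMO of partner A at B3LYP-D3(BJ)/def2-SVP, 5.8 eV, is larger than the gap from the HOMO of partner A to the LUMO of partner B at B3LYP-D3(BJ)/def2-SVP, 4.1 eV.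

Next comes the question of height. Energies are given in electronic energy at ωB97X-D/def2-TZVP//B3LYP-D3(BJ)/def2-SVP in the gas phase and a barrier is counted from the complex of the two partners, unless something else is named. The calculation gives a barrier of 21.7 kcal/mol in electronic energy above the complex of the two partners at ωB97X-D/def2-TZVP//B3LYP-D3(BJ)/def2-SVP in the gas phase. The blind forecast of 21.5 kcal/mol for the barrier in electronic energy above the complex of the two partners at ωB97X-D/def2-TZVP//B3LYP-D3(BJ)/def2-SVP in the gas phase turned out 0.2 kcal/mol too low, which counts as a hit. The far side of the saddle point brings us to the ring, with a reaction energy that comes to -23.5 kcal/mol in electronic energy between the minima at the two ends of the path at ωB97X-D/def2-TZVP//B3LYP-D3(BJ)/def2-SVP in the gas phase.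

Now the two forming bonds, one at a time. The optimised structure has N1-C8 measuring 2.04 Å at the transition state. The forecast of 2.18 Å for N1-C8 turned out 0.14 Å too long, which counts as a hit. On the other side of the ring stands N3-C4 measuring 2.24 Å. The forecast of 2.42 Å for N3-C4 turned out 0.18 Å too long. For scale, the finished ring has N1-C8 measuring 1.46 Å at the product end of the path and N3-C4 measuring 1.49 Å.

We look next at the motion across the saddle point. N1-C8 makes up 48% of the stretching of the two forming bonds in the imaginary mode, and N3-C4 makes up 52% of the stretching of the two forming bonds in the imaginary mode.

Distances are one view of this structure, and bond orders are another. Charges are IAO charges and bond orders are Wiberg bond orders in the IAO basis, at B3LYP-D3(BJ)/def2-SVP. The forming bonds stand at a bond order of 0.39 for N1-C8 at the transition state and a bond order of 0.31 for N3-C4. Among the bonds already present in the partners we find a bond order of 1.39 for N1-N6, a bond order of 2.13 for N3-N6 and a bond order of 1.49 for C8-C4. How much of the road does that make? N1-C8 has covered 40% of the way to its product bond order, and N3-C4 has covered 31% of the way to its product bond order. On average the two forming bonds stand at 35% of their change in bond order, with a synchronicity of 0.88 at the transition state.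

The blind forecast that the transition state would be early holds: the saddle point is early.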